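Student: How high is the barrier of this rearrangement, and does the answer depend on the level that I quote?

Tutor: Start with the bonds. In `FC(F)(F)C(F)(F)[C:8]([CH2:1][CH2:9][CH:7]=[CH2:3])=[CH2:2]` one bond has to be made, C3-C2 forms, and one has to go, C9-C1 breaks. Look at where these atoms stand. C2 is the methylene end of the double bond at C8, the carbon that also bears the pentafluoroethyl group. C3 is the methylene end of the other double bond, the one at C7. Between the two alkenes lies the chain of C1 and C9. As the new bond closes, C8-C2 drops to a single bond and C1-C8 rises to a double bond. On the other side, C3-C7 drops to a single bond and C7-C9 rises to a double bond. Written out, the whole change is `FC(F)(F)C(F)(F)[C:8]([CH2:1][CH2:9][CH:7]=[CH2:3])=[CH2:2]>>FC(F)(F)C(F)(F)[C:8](=[CH2:1])[CH2:2][CH2:3][CH:7]=[CH2:9]`.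

Now compare the two sides without their labels. The reactant is `C=CCCC(=C)C(F)(F)C(F)(F)F` and the product is `C=CCCC(=C)C(F)(F)C(F)(F)F`: the same molecule, with its carbon atoms in exchanged roles. At the saddle point the reacting atoms form a ring of six atoms, and its shape is a chair.

What does it cost to reach that chair? Before any energy, the convention: the level is B3LYP-D3(BJ)/def2-SVP in the gas phase and the energies are given in electronic energy, unless something else is named; a barrier is counted from the reactant at its lowest located minimum. The saddle point and the minima on both sides were optimised there, and every other level is a single point on those structures. For the geometry's own level the calculation finds a 29.4 kcal/mol barrier in electronic energy above the reactant at its lowest located minimum at B3LYP-D3(BJ)/def2-SVP in the gas phase. Between the two sides it gives a reaction energy of 0.0 kcal/mol in electronic energy between the separate, relaxed molecules of the two sides at B3LYP-D3(BJ)/def2-SVP in the gas phase.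

How far does the number differ when the level is changed? Take the other basis set with the same name in front: going from B3LYP-D3(BJ)/def2-SVP to B3LYP-D3(BJ)/6-31G(d)//B3LYP-D3(BJ)/def2-SVP, in electronic energy in the gas phase, moves the barrier, counted from the reactant at its lowest located minimum, by 0.9 kcal/mol, which counts as about the same. The next two levels share a name of their own. For the one, going from B3LYP-D3(BJ)/def2-SVP to M06-2X/6-31G(d)//B3LYP-D3(BJ)/def2-SVP, in electronic energy in the gas phase, raises the barrier, counted from the reactant at its lowest located minimum, by 1.6 kcal/mol. For the other, going from B3LYP-D3(BJ)/def2-SVP to M06-2X/def2-TZVP//B3LYP-D3(BJ)/def2-SVP, in electronic energy in the gas phase, raises the barrier, counted from the reactant at its lowest located minimum, by 2.7 kcal/mol. One level remains, and here going from B3LYP-D3(BJ)/def2-SVP to ωB97X-D/def2-SVP//B3LYP-D3(BJ)/def2-SVP, in electronic energy in the gas phase, raises the barrier, counted from the reactant at its lowest located minimum, by 4.5 kcal/mol.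

What, then, do you quote? A barrier with its level beside it, and here are all five side by side: the barrier in electronic energy above the reactant at its lowest located minimum in the gas phase, always with the saddle point and the minima on both sides as optimised at B3LYP-D3(BJ)/def2-SVP, comes to 29.4 kcal/mol at B3LYP-D3(BJ)/def2-SVP, 28.5 kcal/mol at B3LYP-D3(BJ)/6-31G(d), 31.0 kcal/mol at M06-2X/6-31G(d), 32.1 kcal/mol at M06-2X/def2-TZVP and 34.0 kcal/mol at ωB97X-D/def2-SVP.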